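How far along its path does the saddle point of this step lie, and where does that stand among steps of its kind?

Begin at the reactant end of the path, before any bond has started to change; the whole step, with labels on the reacting atoms, is `C[C@:3]1(c2ccc([N+](=O)[O-])cc2)[CH:1]=[CH:7][CH2:8][S:9]1(=O)=O>>C/[C:3](c1ccc([N+](=O)[O-])cc1)=[CH:1]\[CH:7]=[CH2:8].O=[S:9]=O`. The step drawn here, read from left to right, is a cheletropic loss of sulfur dioxide from a 3-sulfolene to a diene.

Take the reactant atom by atom. It holds a ring of five atoms, C3, C1, C7, C8 and S9: four carbons and one sulfur. S9 is bound to C3 on one side and to C8 on the other, and it carries two oxygens outside the ring, each joined by a double bond. The one double bond of the ring joins C1 and C7, and each of these two carbons carries one hydrogen. C8 is a methylene carbon with two hydrogens. C3 carries no hydrogen: it bears a methyl group and an aryl group, and it is the stereocentre of the molecule. The aryl group is a benzene ring with a nitro group para to the ring carbon attached to C3. So the two carbons bound to sulfur differ as drawn: C3 bears the methyl and nitrophenyl groups, and C8 bears hydrogens.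

Now read across the arrow. Two molecules stand on the right: an open-chain diene and free sulfur dioxide. S9 leaves with both of its oxygens. C3-S9 breaks, and C8-S9 breaks in the same step. No bond forms anywhere in the step, and two bonds break. The remaining change lies in the carbon chain, whose four atoms stay connected in the same sequence. C3-C1 rises to a double bond, C7-C8 rises to a double bond, and C1-C7 drops to a single bond. Each carbon of the chain keeps the hydrogens it had. C8 is now the methylene end of the diene. C3 is the other end, still bearing the methyl and nitrophenyl groups, and it is a stereocentre no longer.

How far, then, have the two breaking bonds come at the saddle point?

Energies are electronic, at B3LYP-D3(BJ)/def2-SVP in the gas phase, counted from the minimum at the reactant end of the path; how far a bond has come means the share made of its change in Wiberg bond order between the path's two ends. 18.1 kcal/mol up to the saddle point, -1.6 kcal/mol from end to end of the path. The saddle point has C3-S9 at 2.44 Å (bond order 0.26) and C8-S9 at 2.29 Å (bond order 0.35). 58%: so far, on the mean, the two breaking bonds have come at the saddle point; over 408 steps of the class, computed alike, the median is 54%, and the middle eight tenths run from 50% to 58%: this step lies at the upper edge of that span, within a point of its end. Halved at the median of their reaction energies, +1.1 kcal/mol, these steps show a median of 54% at the saddle points of the half with the lower reaction energies and of 55% in the other half: within a point of each other: in this class the two halves do not part; this step is of the half with the lower reaction energies. Its class beside two others computed alike, in the order of their median reaction energies; each gives that median and the median of how far the bonds have come at the saddle points: a 1,3-dipolar cycloaddition of a nitrile imine to an alkyne, 149 steps: -107.9 kcal/mol, 15%; a propargyl Claisen-type [3,3]-sigmatropic rearrangement to an allene, 120 steps: -24.9 kcal/mol, 38%; this step's class, 408 steps: +1.1 kcal/mol, 54%. A next step of this step's class has 4 points to allow for around the class's median: eight of ten or more of its steps keep within that. With the geometries unchanged, a better level, ωB97M-V/def2-TZVP, gives this step a barrier of 32.6 kcal/mol and a reaction energy of +10.9 kcal/mol. In electronic energy the step is therefore uphill, not downhill. At ωB97M-V/def2-TZVP the median reaction energy for this step's class would be about +14 kcal/mol in place of +1.1 kcal/mol.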